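Start with the sulfur and the groups around it in the reaction as drawn: `O=[S:5]1(=O)[CH2:8][CH:2]=[CH:7][C:1](c2ccc(Cl)cc2)=[CH:6][CH2:9]1>>O=[S:5]=O.Clc1ccc(/[C:1](=[CH:7]/[CH:2]=[CH2:8])[CH:6]=[CH2:9])cc1`. As drawn, from left to right, this step is a cheletropic loss of sulfur dioxide from a 2,7-dihydrothiepine 1,1-dioxide to a hexa-1,3,5-triene whose middle double bond is cis along the chain. What does S5 carry? You find two doubly bonded oxygens and two ring carbons, C8 and C9. Both of those carbons are methylene groups, each with two hydrogens, and they are the atoms that hold the sulfur in the ring. What stands next to them? C8 is bonded to C2, and C9 is bonded to C6; each of these neighbours is a ring carbon with one hydrogen and a double bond. The double bond at C2 runs to C7, and the one at C6 runs to C1. Where is the substituent? It is on C1, a para-chlorophenyl group, which leaves C1 with no hydrogen, while C7 has one. Count the ring and you get seven atoms, S5 and six carbons.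

Which bonds change? C8-S5 breaks and C9-S5 breaks, and S5 departs with its two oxygens as `O=S=O`. Along the carbons, C8-C2 rises to a double bond, C2-C7 drops to a single bond, C7-C1 rises to a double bond, C1-C6 drops to a single bond, and C6-C9 rises to a double bond. What is new in `[CH2:8]=[CH:2]/[CH:7]=[C:1](\[CH:6]=[CH2:9])c1ccc(Cl)cc1`? It is an open chain of six carbons, and C8 and C9 are now its methylene ends, with no sulfur on either.

In this class one molecule passes through the saddle point; its barriers here are measured from the reactant at its lowest located minimum, at B3LYP-D3(BJ)/def2-SVP, gas phase, on that level's own geometries and harmonic frequencies. To the electronic barrier is added the change in zero-point energy, the energy that a molecule's vibrations keep even at absolute zero. This step's barrier: 23.3 kcal/mol in electronic energy, 20.4 kcal/mol with zero-point energy; the correction is -2.9 kcal/mol. The class is counted over 109 steps: their median correction is -2.7 kcal/mol, and four in five of them fall between -3.0 kcal/mol and -2.5 kcal/mol; the step told here lies inside that range. A margin of 0.3 kcal/mol around the electronic barrier less 2.7 kcal/mol took in at least four in five of these steps: keep it for a further step. On this step the rule predicts 20.6 kcal/mol, the calculation finds 20.4 kcal/mol, 0.2 kcal/mol away, inside the margin. B3LYP-D3(BJ)/def2-SVP puts this step's electronic barrier too low: on the same geometries ωB97M-V/def2-TZVP gives 40.1 kcal/mol.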